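`[CoH:3]<-1(<-[P:6](c2ccccc2)(C)C)(<-[C-]#[O+])(<-[CH:5](=[CH2:4]1)c1[nH]c(c2c(n(-c3c(cc(cc3Cl)Cl)Cl)nc2CC)n1)=O)<-[C-:1]#[O+]`

A: The organic partner is a pyrazolopyrimidinone with an ethyl group and a trichlorophenyl group on its pyrazole ring, and its pyrimidinone ring carries the vinyl group C5-C4, held side-on by cobalt Co3.

B: Here is the step: `[CoH:3]<-1(<-[P:6](c2ccccc2)(C)C)(<-[C-]#[O+])(<-[CH:5](=[CH2:4]1)c1[nH]c(c2c(n(-c3c(cc(cc3Cl)Cl)Cl)nc2CC)n1)=O)<-[C-:1]#[O+]>>[Co:3](<-[P:6](c1ccccc1)(C)C)([CH2:4][CH2:5]c1nc2n(-c3c(cc(cc3Cl)Cl)Cl)nc(CC)c2c(=O)[nH]1)(<-[C-]#[O+])<-[C-:1]#[O+]`.

A: What else sits on the metal?

B: In the starting complex Co3 holds dimethylphenylphosphine and two carbon monoxide ligands, and H3 is bonded to it as a hydride. The alkene starts lined up with the bond from Co3 to H3. At the start P6 stands opposite H3 on Co3, and at the end it still stands opposite H3.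

A: And what is the chemistry of the step?

B: What happens here is a hydride shift from cobalt to the inner carbon of a bound alkene. C5-H3 forms, and Co3-H3 and Co3-C5 pass into an agostic contact. It is not drawn, but at the end H3 and C5 are still held by Co3, an agostic contact.

A: Tell me about the method.

B: The source of the energies and structures is a neural network potential named OrbMol v2; OrbMol v2 imitates ωB97M-V/def2-TZVPD, and a small network taught at this level on like steps corrected geometries and energies alike. All three points were calculated with paired spins, as a singlet.

A: Was there a forecast for this step?

B: The forecaster saw the structures, the type of step, the method and a remark on the start, and no number. The forecaster judged the step to be mainly a hydrogen shift, with every ligand staying in place. It reasoned that hydrogen moves easily, its bonding being non-directional, and it expected a low barrier. It judged that the electron-poor ring made the alkene a good acceptor, which held it firmly on the metal, steadied the start and pushed the barrier up a little. It also reasoned that the same ring made C5 more receptive to hydride (a mistake, since such a ring makes the far carbon, C4, the electrophilic end) and that the phosphine loosened Co3-H3, while delivery to the substituted carbon added some crowding. It expected the alkyl to gain a carbon-hydrogen bond and a metal-alkyl bond, and to lose the metal-hydrogen bond, the alkene hold and the conjugation with the ring, leaving the step mildly downhill. It therefore expected a fairly early saddle point, with C5-H3 still long and Co3-H3 stretched only modestly.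

A: What did the calculation find?

B: Gas-phase electronic energy is meant, counted from the first minimum. The calculation returns an activation barrier of 5.5 kcal/mol. The barrier comes from one initial conformer. Counted from the start, the final form is 2.3 kcal/mol higher. The product form faces an activation barrier of 3.2 kcal/mol for the way back.

A: How did the forecast fare on energy?

B: On the barrier the forecaster offered 9.0 kcal/mol, which is 3.5 kcal/mol too high. On the end minus the start the forecaster gave -5.0 kcal/mol, which is 7.3 kcal/mol too low.

A: Now follow the moving hydrogen.

B: C5-H3 passes from 1.58 Å at the saddle point to 1.22 Å in the product form. For C5-H3 at the saddle point the guess came to 1.68 Å, 0.10 Å too long. Co3-H3 is 1.48 Å in the reactant form, 1.50 Å in the transition structure and 1.65 Å in the product form. The guess of 1.52 Å for Co3-H3 in the transition structure proved 0.02 Å too long.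

A: And the vinyl carbons?

B: Co3-C5 is 2.11 Å in the reactant form, 2.09 Å at the saddle and 2.14 Å in the product form. In the reactant form C5-C4 is 1.38 Å, at the saddle point 1.41 Å, in the product form 1.48 Å. At the saddle point Co3-C4 is 2.05 Å, in the product form 1.96 Å.

A: What about the ligands that stay?

B: In the reactant form Co3-C1 is 1.76 Å, at the transition state 1.78 Å, in the product form 1.82 Å. Co3-P6 reads 2.15 Å at the saddle point, against 2.18 Å in the reactant form and 2.13 Å in the product form.

A: What was left aside?

B: Forms with the ligands rearranged were not computed. No other reactive group of the molecule was examined. The electronic energies contain no zero-point energy, and a hydrogen moves in this step. The drawing fixed which carbon ends on cobalt, and the calculation did not choose it.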